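On seeing the structures, the forecaster thought of a single hydrogen migrating across a nitrogen. Let us put that on the board. We start from `[H]/N=[CH:9]/[N:2]=[C:1](/N)C(N)O` and we end at `N=[C:9]=[N:2][CH:1](N)C(N)O`. H9 sits on the imine carbon C9, and N2 bridges C9 and C1. The C9-H9 bond breaks and the C1-H9 bond forms. Nothing else forms or breaks as drawn. C1 begins as a trigonal carbon with an amino group and the side chain, and it ends as a tetrahedral carbon that carries H9 as well. C9 ends with a double bond on either side.

Now the reasoning from the structures alone. The forecaster reasoned that a shift through a four-centre arrangement of C9, N2, C1 and H9 would be costly in orbital terms. It reasoned that N2 would keep the two carbons apart, so that the hydrogen would have to stretch away from both of them. A high barrier was therefore expected. The forecaster argued that the amino substituents and the outer imine nitrogen could spread some charge in a polar transition state, and that the new cumulated unit would give something back. It therefore expected a barrier somewhat under the extreme values of unassisted hydrocarbon shifts. For the geometry, the forecaster pictured the hydrogen roughly midway between the two carbons. The forming bond was expected to be the longer of the two, since the forecaster thought that C9 would keep some attraction to the departing hydrogen. Overall, a central transition state was expected.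

We turn to the calculation, and we begin with the geometry. The reacting atoms form a ring of four atoms at the saddle point, and the path runs in one stage. The mode that carries the molecule over the top has a single imaginary frequency of 1255i cm-1. The breaking bond starts as C9-H9 measuring 1.11 Å at the reactant end of the path. At the top of the path the optimised structure has C9-H9 measuring 1.42 Å at the transition state. For this bond, the forecast of 1.40 Å for C9-H9 is 0.02 Å shorter than the calculated value and counts as a hit. The other contact of the hydrogen appears as C1-H9 measuring 1.50 Å. The forecast of 1.47 Å for C1-H9 is 0.03 Å shorter than the calculated value and counts as a hit. Once the hydrogen has arrived, we find C1-H9 measuring 1.10 Å at the product end of the path.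

Next we ask how much bonding the hydrogen has on each side. A word on definitions: bond orders are Wiberg bond orders in the IAO basis and charges are IAO charges, at B3LYP-D3(BJ)/def2-SVP. The saddle point shows C9-H9 with a bond order of 0.42 at the transition state and C1-H9 with a bond order of 0.38. The frame beneath the hydrogen has C9-N2 with a bond order of 1.45 and C1-N2 with a bond order of 1.06. As a measure of progress, the two forming and breaking bonds have made 47% of their change in bond order on average. On where the saddle point lies along the path: the blind forecast that the transition state would be central holds: the saddle point is central.

What remains is the height of the climb. Before we write an energy on the board, the convention: energies are given in electronic energy at M06-2X/def2-TZVP//B3LYP-D3(BJ)/def2-SVP in the gas phase, unless something else is named, and a barrier is counted from the minimum at the reactant end of the path. The two ends of the path are separated by a 3.3 kcal/mol reaction energy in electronic energy between the minima at the two ends of the path at M06-2X/def2-TZVP//B3LYP-D3(BJ)/def2-SVP in the gas phase. For the climb itself the calculation gives a barrier of 66.2 kcal/mol in electronic energy above the minimum at the reactant end of the path at M06-2X/def2-TZVP//B3LYP-D3(BJ)/def2-SVP in the gas phase. Set against that number, the blind forecast of 58.0 kcal/mol for the barrier in electronic energy above the minimum at the reactant end of the path at M06-2X/def2-TZVP//B3LYP-D3(BJ)/def2-SVP in the gas phase lies 8.2 kcal/mol under the calculated value.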